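Which bonds change in the step `FC(F)(F)[C:8]([C@H:7](c1ccccc1)[CH2:2][CH:3]=[CH2:4])=[CH2:5]>>FC(F)(F)/[C:8](=[CH:7]/c1ccccc1)[CH2:5][CH2:4][CH:3]=[CH2:2]`, and how high is its barrier?

The ring of atoms in which the bonds change runs C2, C3, C4, C5, C8, C7 and back to C2: at the saddle point these six reacting atoms form a chair. Read along the chain of the reactant. C4 is a methylene end, doubly bonded to C3. C3 is bonded to the methylene carbon C2, and C2 to C7. C7 bears a hydrogen and the phenyl group and is bonded to C8. C8 bears the trifluoromethyl group and is doubly bonded to the other methylene end, C5. The reactant thus holds two carbon-carbon double bonds, C4-C3 and C8-C5, with the three single bonds C3-C2, C2-C7 and C7-C8 between them. As drawn, C7 is a stereocentre.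

The two chain ends C4 and C5 are the atoms that become bonded: C4-C5 forms. In the same step C2-C7 breaks. C3-C2 rises to a double bond, and so does C7-C8. C4-C3 drops to a single bond, and so does C8-C5. The three-carbon unit of C2, C3 and C4 leaves C7 at one end and binds C5 at the other.

The product is again an open chain. C2 is now the methylene end, doubly bonded to C3. C4 and C5 are two methylene carbons in the chain, and C5 is bonded to C8. C8 still bears the trifluoromethyl group and is doubly bonded to C7, which still bears the phenyl group and a hydrogen and is a stereocentre no longer. In the product the phenyl group and the trifluoromethyl group stand on opposite sides of the double bond C7-C8. Neither side carries a formal charge.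

Energies are electronic, at B3LYP-D3(BJ)/def2-SVP; the barrier is counted from the minimum at the reactant end of the path; each number in a solvent rests on single points at the gas-phase geometries and is set against the gas phase; 0.5 kcal/mol or less counts as about the same. For this step the calculation finds a barrier of 27.7 kcal/mol in the gas phase. In acetonitrile the conductor-like model lowers the barrier by 0.3 kcal/mol and SMD lowers it by 0.6 kcal/mol: the first counts as about the same as in the gas phase. In toluene the conductor-like model lowers the barrier by 0.1 kcal/mol and SMD lowers it by 0.5 kcal/mol: both count as about the same as in the gas phase. In the conductor-like model the barrier comes out about the same in acetonitrile and in toluene: 0.2 kcal/mol apart. The charges are IAO charges. The labelled atoms are, as drawn, the six carbons C2, C3, C4, C5, C7 and C8, where C4-C5 forms, C2-C7 breaks, C3-C2 and C7-C8 rise to double bonds, and C4-C3 and C8-C5 drop to single bonds. The labelled atoms bear about as much charge, whatever its sign, at the transition state as at the reactant end of the path. Of every 100 steps computed alike whose labelled atoms bear about as much charge, signs aside, at the transition state, acetonitrile in the conductor-like model lowers the barrier in 51, leaves it about the same in 33 and raises it in 16: this step is one of the 33 with about the same barrier; in SMD acetonitrile lowers this step's barrier.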